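`[N-:4]=[N+:8]=[O:5].CC(C)(C)[CH:6]=[CH2:9]>>CC(C)(C)[C@H:6]1[N:4]=[N:8][O:5][CH2:9]1`

`[N-:4]=[N+:8]=[O:5].COC(OC)[CH:6]=[CH2:9]>>COC(OC)[C@@H:6]1[N:4]=[N:8][O:5][CH2:9]1`

As drawn, from left to right, either reaction is a 1,3-dipolar cycloaddition of nitrous oxide to an alkene.

The tert-butyl member and the dimethoxymethyl member share one partner, nitrous oxide, a chain of three atoms in which the central N8 carries a formal positive charge, the terminal N4 a formal negative charge and the terminal O5 no formal charge. They also share the reacting part of the other partner, a terminal alkene whose double bond C9-C6 joins a methylene end, C9, to C6, a carbon with one hydrogen. In both reactions two bonds form, O5-C9 and N4-C6. As drawn, no connection between atoms breaks: O5-N8 drops to a single bond, and C9-C6 drops to a single bond. The one group that is changed stands on C6, directly on an atom that gains a bond. In the tert-butyl member this group is a carbon bearing three methyl groups; in the dimethoxymethyl member it is a carbon bearing one hydrogen and two methoxy groups. Each product is a five-membered ring running C6, N4, N8, O5, C9, with a double bond between N4 and N8, a methylene at C9, and the changed group on C6, which is drawn as a stereocentre.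

For either member a barrier is the height above the separated molecules; which barrier is the lower is said only for gaps over 1.0 kcal/mol; the kind of energy and the level stay the same throughout: electronic energy, at B3LYP-D3(BJ)/def2-SVP; one set of geometries, from the gas phase, serves both media.

For the tert-butyl member the barrier in the gas phase is 23.6 kcal/mol, for the dimethoxymethyl member it is 22.4 kcal/mol: the two lie 1.2 kcal/mol apart, and the dimethoxymethyl member has the lower barrier.

In a conductor-like polarizable continuum model of acetonitrile the calculation gives 23.8 kcal/mol for the tert-butyl member and 22.9 kcal/mol for the dimethoxymethyl member; at 0.9 kcal/mol apart the two are too close to call.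

Going from the gas phase to the conductor-like model of acetonitrile, the barrier of the tert-butyl member moves by +0.2 kcal/mol, that of the dimethoxymethyl member by +0.5 kcal/mol; the gap, the dimethoxymethyl member's barrier less the tert-butyl member's, goes from -1.2 kcal/mol to -0.9 kcal/mol: a move of 0.3 kcal/mol.

Across 214 counted pairs of 201 reactions in this class, by size, the median move is 0.4 kcal/mol for a barrier and 0.5 kcal/mol for a gap, and eight gaps of ten move by 1.0 kcal/mol or less; among the 120 pairs with a called gap in the gas phase the order is the same in the conductor-like model of acetonitrile for 108, the other way round for none and too close to call for 12; this pair is one of those counted.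

Turning to a further pair of the class, carry the gap over from the gas phase to the conductor-like model of acetonitrile unchanged and allow 1.0 kcal/mol, which covers eight cases of ten; a barrier's own median move, 0.4 kcal/mol, does not exceed a gap's 0.5 kcal/mol; how true the continuum model is lies outside these numbers.

The gap of this pair moves by 0.3 kcal/mol, which lies within the 1.0 kcal/mol that covers eight cases of ten; the order of the two is called in the gas phase and too close to call in the conductor-like model of acetonitrile.

How often such an estimate holds was counted on some computed cases of the class; for further cases it may hold less often.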